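Bonds to track in `CO[C@:3]1(C)[CH:2]=[CH:1][C:9]1=O>>CO/[C:3](C)=[CH:2]\[CH:1]=[C:9]=O`: C9-C3 has to break, and no new bond has to form anywhere. The rest is a change of order along the chain of carbons that remains. C9-C1 rises to a double bond, and that makes C9 the middle carbon of a ketene, doubly bonded to C1 on one side and to its oxygen on the other. C2-C3 rises to a double bond. C1-C2 drops to a single bond.

Now the reactant as drawn: a cyclobutenone, a four-membered ring of C3, C2, C1 and C9, with the ring double bond between C1 and C2 and the carbonyl carbon C9 bonded to C3. C3 is the one saturated ring carbon. It carries the methoxy group and the methyl group and is a stereocentre. C1 and C2 each bear one hydrogen, and they still do in the product. With curved arrows the change takes two arrows: the pair of C9-C3 moves in between C2 and C3, and the pi pair of the C1-C2 double bond moves in between C9 and C1. One molecule goes in and one comes out, with no atom gained or lost, so this is an isomerisation. The stereocentre at C3 is gone in the product, and the double bond between C2 and C3 is drawn with the methoxy group cis to C1.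

What remains to ask is how high the saddle point of this ring opening stands. Each number in a solvent rests on single points at the gas-phase geometries, in electronic energy at B3LYP-D3(BJ)/def2-SVP, and is set against the gas phase; the barrier is counted from the minimum at the reactant end of the path; up to 0.5 kcal/mol counts as about the same. The calculation finds for this ring opening a barrier of 31.1 kcal/mol in the gas phase. C3 keeps its methoxy and methyl groups all along the step, and C9 keeps its oxygen. With the conductor-like model, acetonitrile raises the barrier by 1.1 kcal/mol; toluene raises it by 0.7 kcal/mol. With SMD, acetonitrile raises the barrier by 1.4 kcal/mol; toluene raises it by 0.9 kcal/mol. Which of the two continuum models is used, the conductor-like one or SMD, moves the barrier by no more than 0.5 kcal/mol for either solvent. By charge is meant the IAO charge. The labelled atoms are C1, C2, C3 and C9, the ring carbons of the reactant as drawn, and at them C9-C3 breaks, C9-C1 and C2-C3 rise to double bonds, and C1-C2 drops to a single bond. Signs aside, the labelled atoms bear about as much charge at the transition state as at the reactant end of the path. In every 100 steps computed alike whose labelled atoms bear about as much charge, signs aside, at the transition state, acetonitrile in the conductor-like model lowers the barrier in 48, raises it in 17 and leaves it about the same in 35: this step belongs to the 17 with the higher barrier; in SMD acetonitrile raises this step's barrier.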